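`CS(=O)(=O)[N:3]=[N+:5]=[N-:8].OC[C:1]#[CH:9]`

N3 of the azide `CS(=O)(=O)[N:3]=[N+:5]=[N-:8]` bears the methylsulfonyl group, and N8 is its terminal nitrogen. In `OC[C:1]#[CH:9]` the triple bond joins C1, which bears the hydroxymethyl group, to C9, which bears a hydrogen. The step as drawn is `CS(=O)(=O)[N:3]=[N+:5]=[N-:8].OC[C:1]#[CH:9]>>CS(=O)(=O)[n:3]1[n:5][n:8][cH:9][c:1]1CO`. The step drawn here, read from left to right, is a 1,3-dipolar cycloaddition of an azide to an alkyne. Two bonds form, N3-C1 and N8-C9, and a five-membered ring closes through N3, N5, N8, C9 and C1.

The forecaster reasoned that the sulfonyl group would lower the frontier orbitals of the azide and make it a more electrophilic dipole. The occupied pi orbital of the alkyne should then donate into the azide, with the hydroxymethyl group acting as a weak donor. A contact between the sulfonyl and hydroxymethyl groups in the forming ring should add slightly to the climb. The forecaster concluded that the barrier would lie somewhat below that of a plain alkyl azide with a terminal alkyne. Two new sigma bonds and the stabilisation of the new ring would be expected to outweigh the lost pi bond of the alkyne and the weak terminal pi bond of the azide. The sulfonyl group should temper that gain slightly.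

Now the energies. Here the level is ωB97M-V/def2-TZVP//B3LYP-D3(BJ)/def2-SVP in the gas phase, energies are told in electronic energy and a barrier is measured from the separated molecules, save where something else is named. The climb to the saddle point comes up for each level on hand. With the saddle point and the minima on both sides kept as optimised at B3LYP-D3(BJ)/def2-SVP, the barrier in electronic energy above the separated molecules in the gas phase comes to 4.9 kcal/mol at B3LYP-D3(BJ)/def2-SVP, 11.8 kcal/mol at B3LYP-D3(BJ)/def2-TZVP, 16.9 kcal/mol at M06-2X/def2-TZVP, 13.4 kcal/mol at ωB97X-D/6-311+G(d,p) and 14.3 kcal/mol at ωB97M-V/def2-TZVP. The blind forecast of 21.0 kcal/mol for the barrier in electronic energy above the separated molecules at ωB97M-V/def2-TZVP//B3LYP-D3(BJ)/def2-SVP in the gas phase was 6.7 kcal/mol too high. Beside the geometry's own level, the other levels can be taken one at a time. Set against B3LYP-D3(BJ)/def2-SVP, B3LYP-D3(BJ)/def2-TZVP//B3LYP-D3(BJ)/def2-SVP raises the barrier, counted from the separated molecules, by 6.9 kcal/mol; both barriers are in electronic energy in the gas phase. Next, set against B3LYP-D3(BJ)/def2-SVP, M06-2X/def2-TZVP//B3LYP-D3(BJ)/def2-SVP raises the barrier, counted from the separated molecules, by 12.0 kcal/mol; both barriers are in electronic energy in the gas phase. Finally, set against B3LYP-D3(BJ)/def2-SVP, ωB97X-D/6-311+G(d,p)//B3LYP-D3(BJ)/def2-SVP raises the barrier, counted from the separated molecules, by 8.5 kcal/mol; both barriers are in electronic energy in the gas phase.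

The path ends with a -60.8 kcal/mol reaction energy in electronic energy between the minima at the two ends of the path at ωB97M-V/def2-TZVP//B3LYP-D3(BJ)/def2-SVP in the gas phase. The geometry's own level gives a -60.8 kcal/mol reaction energy in electronic energy between the minima at the two ends of the path at B3LYP-D3(BJ)/def2-SVP in the gas phase. The separate molecules give a -68.5 kcal/mol reaction energy in electronic energy between the separate, relaxed molecules of the two sides at ωB97M-V/def2-TZVP//B3LYP-D3(BJ)/def2-SVP in the gas phase. On the overall energy change, the blind forecast of -57.0 kcal/mol for the reaction energy in electronic energy between the separate, relaxed molecules of the two sides at ωB97M-V/def2-TZVP//B3LYP-D3(BJ)/def2-SVP in the gas phase was 11.5 kcal/mol too high.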